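Question: for the step `C[N:5]1C[CH:7]1[OH:6].[H]/[N:8]=[N:1]\[H]>>C[N:5](C[CH:7]=[O:6])[NH:1][NH2:8]`, how high is the barrier, how long are the changing bonds at the saddle point, and where on the path does the transition state lie?

The forecaster pictured the reaction as one cyclic transfer of groups in which the small ring is opened by the second molecule. As drawn, the first molecule has a three-membered ring made of N5, C7 and a methylene carbon. N5 carries a methyl group, and C7 carries the hydroxyl group O6-H6. The second molecule has N1 and N8 joined by a double bond, each with one hydrogen. In the product N5 is bonded to N1, the N1-N8 bond has become single, the former H6 sits on N8, the ring is open, and C7 and O6 make up an aldehyde group.

The forecaster reasoned that the lone pair of N5 would reach for N1 while H6 would cross to N8. It reasoned that the cost should come mainly from pressing two nitrogen lone pairs against each other at N5 and N1. A further cost was expected from taking the proton off oxygen while the ring bond stretches and the carbonyl group is still incomplete. The forecaster thought that the methyl group would make N5 a slightly keener nucleophile. It reasoned that the hydroxyl group on C7 should ease the ring opening, since the growing carbonyl group would stabilise it. To the forecaster, a cyclic shift of this kind would usually have a barrier of middling height. The forecaster judged that the step would release energy yet would need real growth of the new nitrogen-nitrogen bond, so that the saddle point should lie midway. It expected the new bond between the nitrogens to be still long there. It guessed that the hydroxyl bond would be stretched only slightly, since the proton was thought to trail the reorganisation of the heavy atoms.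

Now to the calculation. For the naming, partner A is `C[N:5]1C[CH:7]1[OH:6]`, which bears H6, N5, O6 and C7, and partner B is `[H]/[N:8]=[N:1]\[H]`, which bears N1 and N8. At the saddle point the reacting atoms N5, N1, N8, H6, O6 and C7 close a ring of six atoms. The contact between the two partners comes up at once, and the optimised structure has N5-N1 measuring 1.92 Å at the transition state, against N5-N1 measuring 1.41 Å at the product end of the path. On this distance, the blind forecast of 1.90 Å for N5-N1 at the transition state is 0.02 Å shorter than the calculated value and counts as a hit. The proton is the next thing to look at. The hydroxyl bond starts with O6-H6 measuring 0.98 Å at the reactant end of the path, and the saddle point shows O6-H6 measuring 1.38 Å at the transition state. The forecast of 1.12 Å for O6-H6 is 0.26 Å shorter than the calculated value. On the receiving side the same geometry has N8-H6 measuring 1.15 Å, and the ring bond appears with N5-C7 measuring 1.57 Å.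

How far each bond has come is read from bond orders; the bond orders are of Wiberg's kind, in the IAO basis and the charges are IAO charges, at B3LYP-D3(BJ)/def2-SVP. For the proton transfer, O6-H6 stands at 62% of its change in bond order at the transition state, and N8-H6 stands at 61% of its change in bond order. For the two bonds at N5, N5-N1 stands at 48% of its change in bond order, while N5-C7 stands at 22% of its change in bond order. The guess that the proton would trail the heavy atoms does not hold: its transfer is further along than either of these bonds. Over the whole set, on average the four forming and breaking bonds stand at 48% of their change in bond order. As to the place of the saddle point on the path, the blind forecast that the transition state would be central holds: the transition state is central.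

What remains is the height. By way of convention, barriers are counted from the separated molecules; unless something else is named they are given in electronic energy, in the gas phase, at ωB97M-V/def2-TZVP//B3LYP-D3(BJ)/def2-SVP. A split of the energy is available at the level of the geometry: the 52.8 kcal/mol of electronic energy to distort partner A, the 7.6 kcal/mol of electronic energy to distort partner B and the electronic interaction energy of -44.2 kcal/mol between them add up to the barrier of 16.2 kcal/mol in electronic energy above the separated molecules at B3LYP-D3(BJ)/def2-SVP in the gas phase. The refined energy yields a 29.1 kcal/mol barrier in electronic energy above the separated molecules at ωB97M-V/def2-TZVP//B3LYP-D3(BJ)/def2-SVP in the gas phase. Regarding this height, the blind forecast of 30.0 kcal/mol for the barrier in electronic energy above the separated molecules at ωB97M-V/def2-TZVP//B3LYP-D3(BJ)/def2-SVP in the gas phase lies 0.9 kcal/mol over the calculated value and counts as a hit.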